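Student: How does the step `CCC[CH2:8][C:4]Cl>>CCC/[CH:8]=[CH:4]\Cl` run, and how high is the path it takes?

Tutor: Let us begin with the bonds that have to be made and broken. H8-C8 breaks and H8-C4 forms. Both of these bonds involve the same hydrogen, H8, so the change in connection is one hydrogen passing from C8 to C4, two atoms that are already bonded to each other. Now count neighbours on the left side. C4 has two, the chlorine and C8, and it carries no hydrogen. C8 has four: H8, a second hydrogen, C4 and the propyl chain. H8 is the named hydrogen that moves, and the other hydrogen on C8 stays where it is. On the right side C4 has three neighbours, the chlorine, C8 and the former H8, and C8 has three, its remaining hydrogen, C4 and the chain. C8-C4 rises to a double bond. The chlorine stays on C4 and the chain stays on C8 throughout. The step drawn here, read from left to right, is a 1,2-shift of hydrogen in a singlet carbene.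

The labels to keep in mind are H8, C4 and C8. The level is B3LYP-D3(BJ)/def2-SVP in the gas phase and the energies are given in electronic energy, unless something else is named; a barrier is counted from the minimum at the reactant end of the path. The charges are IAO charges and the bond orders are of Wiberg's kind, in the IAO basis.

Keep your eye on H8 and its two carbons as we walk from the reactant end. At 24% of the stretch of the path in which the bonds change the electronic energy at B3LYP-D3(BJ)/def2-SVP in the gas phase is 4.5 kcal/mol above the minimum at the reactant end of the path, with H8-C4 at 1.63 Å (bond order 0.18), H8-C8 at 1.16 Å (0.74).

Student: Where does the transition state lie?

Tutor: The transition state comes at 50% of the stretch of the path in which the bonds change.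

Student: What do H8-C4 and H8-C8 look like at that point?

Tutor: At 50% of the stretch of the path in which the bonds change the electronic energy at B3LYP-D3(BJ)/def2-SVP in the gas phase is 8.5 kcal/mol above the minimum at the reactant end of the path, with H8-C4 at 1.36 Å (bond order 0.42), H8-C8 at 1.29 Å (0.49).

Student: And how high is the saddle point?

Tutor: The calculation gives a barrier of 8.5 kcal/mol in electronic energy above the minimum at the reactant end of the path at B3LYP-D3(BJ)/def2-SVP in the gas phase. Beside it stands a barrier of 7.9 kcal/mol in electronic energy above the minimum at the reactant end of the path at ωB97M-V/def2-TZVP//B3LYP-D3(BJ)/def2-SVP in the gas phase.

Student: How far have the two changing bonds come there, by their bond orders?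

Tutor: The two forming and breaking bonds have made 43% of their change in bond order at the transition state, on average: by that measure (under 40% early, over 60% late) it is central; where it lies on the way, in per cent of the stretch, is another measure. The path runs in one stage.

On the other side of the saddle point, look again at H8 between C4 and C8. At 99% of the stretch of the path in which the bonds change the electronic energy at B3LYP-D3(BJ)/def2-SVP in the gas phase is 21.3 kcal/mol below the minimum at the reactant end of the path, with H8-C4 at 1.13 Å (bond order 0.89), H8-C8 at 1.77 Å (0.05). At 99% of that stretch the path is not yet at its end: the energy there lies 40.6 kcal/mol above the minimum at the product end of the path. The step carries a -61.9 kcal/mol reaction energy in electronic energy between the minima at the two ends of the path at B3LYP-D3(BJ)/def2-SVP in the gas phase.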